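`FC(F)(F)[C:8]1=[CH:4]CCCC1.C[C:1](=[O:5])[O:2][OH:7]`

The trifluoromethyl group sits on C8, one end of the ring double bond, and C4, the other end, carries a hydrogen. In the peracid, O7 carries H7 and is bonded to O2, and O2 sits on C1, which also bears the carbonyl oxygen O5 and a methyl group. The step as drawn is `FC(F)(F)[C:8]1=[CH:4]CCCC1.C[C:1](=[O:5])[O:2][OH:7]>>FC(F)(F)[C@@:8]12CCCC[C@@H:4]1[O:7]2.C[C:1]([OH:5])=[O:2]`.

The step drawn here, read from left to right, is an epoxidation of an alkene by a peracid (the Prilezhaev reaction).

Three bonds form: C8-O7, C4-O7 and H7-O5. Two break: O7-H7 and O7-O2.

What should the path look like from the structures alone? The forecaster pictured the peracid sitting above the double bond and expected one transition state on a path of one stage. The forecaster reasoned that the trifluoromethyl group would pull density out of the double bond. A peracid oxygen acting as an electrophile should then meet a poorer alkene, and the barrier should stand above that of a plain cycloalkene. The forecaster guessed a value for the barrier on this reasoning.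

What about the sequence of the bonds? O7 should approach the unsubstituted C4 more closely than C8, which would make C4-O7 the leading carbon-oxygen bond. The forecaster reasoned that carbon-oxygen bond formation and the oxygen-oxygen stretch would drive the process. The hydrogen on O7 should move to O5 only late on the way down, so C4-O7 was expected to change before O7-H7.

And the position of the transition state? The forecaster judged that an electron-poor alkene should shift it toward the products. Yet a strongly exothermic reaction should keep it from being late, and a central transition state was expected.

Now to the calculation. Unless something else is named, barriers are counted from the complex of the two partners and given in electronic energy, in the gas phase, at B3LYP-D3(BJ)/def2-SVP. The charges are IAO charges and the bond orders are of Wiberg's kind, in the IAO basis. Around O7, the point at 1% of the stretch of the path in which the bonds change has an electronic energy at B3LYP-D3(BJ)/def2-SVP in the gas phase of 11.1 kcal/mol above the complex of the two partners, with 2.36 Å for C8-O7 (bond order 0.05), 2.51 Å for C4-O7 (0.04), 1.69 Å for H7-O5 (0.11), 1.00 Å for O7-H7 (0.73), 1.46 Å for O7-O2 (0.92).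

Where does the transition state lie? The transition state lies at 43% of the stretch of the path in which the bonds change. Around O7 again, the point at 43% of the stretch of the path in which the bonds change has an electronic energy at B3LYP-D3(BJ)/def2-SVP in the gas phase of 22.7 kcal/mol above the complex of the two partners, with 1.95 Å for C8-O7 (bond order 0.35), 2.13 Å for C4-O7 (0.29), 1.55 Å for H7-O5 (0.19), 1.03 Å for O7-H7 (0.67), 1.87 Å for O7-O2 (0.48). The guess that C4-O7 would be the shorter, leading carbon-oxygen bond does not hold: at the transition state C8-O7 is shorter and further formed. From the point at 43% of that stretch the energy has 74.1 kcal/mol yet to fall to the minimum at the product end of the path. The calculation gives a -51.4 kcal/mol reaction energy between the minima at the two ends of the path, in electronic energy at B3LYP-D3(BJ)/def2-SVP in the gas phase.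

How high is the barrier? One answer is a barrier that comes to 31.2 kcal/mol above the complex of the two partners, in electronic energy at ωB97M-V/def2-TZVP//B3LYP-D3(BJ)/def2-SVP in the gas phase. The path itself has a barrier that comes to 22.7 kcal/mol above the complex of the two partners, in electronic energy at B3LYP-D3(BJ)/def2-SVP in the gas phase. The blind forecast of 21.0 kcal/mol for the barrier in electronic energy above the complex of the two partners at B3LYP-D3(BJ)/def2-SVP in the gas phase lies 1.7 kcal/mol under the calculated value and counts as a hit.

As to the place of the saddle point on the path, the blind forecast that the transition state would be central does not hold: judged by how far the bond changes have come at the transition state, 31% on average (under 40% early, over 60% late), the transition state is early; the per cent of the stretch says where it lies on the way, which is another measure.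

Do the bonds change together or one after the other? Along the path O7-O2 changes before O7-H7, and along the path H7-O5 and O7-H7 change together. O7-O2 has made half of its change by 43% of the stretch of the path in which the bonds change, and O7-H7 has made half of its change by 72% of that stretch. For the pair C4-O7 and O7-H7, the blind forecast that C4-O7 would change before O7-H7 along the path has the numbers leaning its way: the changes in bond order up to the transition state put C4-O7 ahead, though the lead is not wide enough on every measure for a firm call. The forecast that the path would run in one stage holds: the path has a single stage.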